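A: The ring in which the bonds change comes out of the drawn step: `C/[CH:4]=[CH:7]/[CH2:6][O:2]/[CH:3]=[CH:5]/c1ccc([N+](=O)[O-])cc1>>C[C@H:4]([CH:7]=[CH2:6])[C@H:5](c1ccc([N+](=O)[O-])cc1)[CH:3]=[O:2]`.

B: Which atoms make it up?

A: At the saddle point the reacting atoms form a ring of six, C5, C3, O2, C6, C7 and C4, in a chair.

B: And the bonds?

A: C5-C4 forms and O2-C6 breaks. C3-O2 rises to a double bond and C6-C7 rises to a double bond, while C5-C3 drops to a single bond and C7-C4 drops to a single bond. The methyl group stands on C4 and the nitrophenyl group on C5, so both ends of the new bond carry a substituent. As drawn, from left to right, this step is a Claisen-type [3,3]-sigmatropic rearrangement of an allyl vinyl or allyl aryl ether, sulfide or amine.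

B: Where were the structures found, and what is open?

A: The saddle point and the minima on both sides were optimised at B3LYP-D3(BJ)/def2-SVP; every other level is a single point on those geometries. Two questions remain: how high is the barrier at each level, and what does the reaction energy come to?

B: Begin with the geometry's own level.

A: The setting, unless another is named: electronic energy, B3LYP-D3(BJ)/def2-SVP, the gas phase, with a barrier measured from the reactant at its lowest located minimum. The calculation gives a 25.0 kcal/mol barrier in electronic energy above the reactant at its lowest located minimum at B3LYP-D3(BJ)/def2-SVP in the gas phase. For the step as a whole there is a reaction energy that comes to -8.9 kcal/mol in electronic energy between the reactant and the product, each at its lowest located minimum at B3LYP-D3(BJ)/def2-SVP in the gas phase.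

B: What does the dispersion term do to that barrier?

A: At B3LYP-D3(BJ)/def2-SVP, in electronic energy, the D3(BJ) dispersion term lowers the barrier, counted from the reactant at its lowest located minimum, by 6.0 kcal/mol.

B: Next, B3LYP/def2-SVP?

A: On those geometries there is a 31.0 kcal/mol barrier in electronic energy above the reactant at its lowest located minimum at B3LYP/def2-SVP//B3LYP-D3(BJ)/def2-SVP in the gas phase. For the step as a whole there is a reaction energy that comes to -3.4 kcal/mol in electronic energy between the reactant and the product, each at its lowest located minimum at B3LYP/def2-SVP//B3LYP-D3(BJ)/def2-SVP in the gas phase.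

B: And PBE0-D3(BJ)/def2-TZVP?

A: On the same geometries there is a 27.5 kcal/mol barrier in electronic energy above the reactant at its lowest located minimum at PBE0-D3(BJ)/def2-TZVP//B3LYP-D3(BJ)/def2-SVP in the gas phase. Beside it stands a reaction energy that comes to -8.7 kcal/mol in electronic energy between the reactant and the product, each at its lowest located minimum at PBE0-D3(BJ)/def2-TZVP//B3LYP-D3(BJ)/def2-SVP in the gas phase. With B3LYP-D3(BJ)/def2-SVP as the reference, PBE0-D3(BJ)/def2-TZVP//B3LYP-D3(BJ)/def2-SVP gives a barrier, counted from the reactant at its lowest located minimum, that is 2.5 kcal/mol higher, in electronic energy in the gas phase.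

B: Then M06-2X/6-31G(d)?

A: On those geometries comes a 32.4 kcal/mol barrier in electronic energy above the reactant at its lowest located minimum at M06-2X/6-31G(d)//B3LYP-D3(BJ)/def2-SVP in the gas phase. The step as a whole has a reaction energy that comes to -9.9 kcal/mol in electronic energy between the reactant and the product, each at its lowest located minimum at M06-2X/6-31G(d)//B3LYP-D3(BJ)/def2-SVP in the gas phase. With B3LYP-D3(BJ)/def2-SVP as the reference, M06-2X/6-31G(d)//B3LYP-D3(BJ)/def2-SVP gives a barrier, counted from the reactant at its lowest located minimum, that is 7.4 kcal/mol higher, in electronic energy in the gas phase.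

B: What about ωB97X-D/def2-SVP?

A: On the same geometries comes a 32.3 kcal/mol barrier in electronic energy above the reactant at its lowest located minimum at ωB97X-D/def2-SVP//B3LYP-D3(BJ)/def2-SVP in the gas phase. Beside it stands a reaction energy that comes to -12.3 kcal/mol in electronic energy between the reactant and the product, each at its lowest located minimum at ωB97X-D/def2-SVP//B3LYP-D3(BJ)/def2-SVP in the gas phase. With B3LYP-D3(BJ)/def2-SVP as the reference, ωB97X-D/def2-SVP//B3LYP-D3(BJ)/def2-SVP gives a barrier, counted from the reactant at its lowest located minimum, that is 7.3 kcal/mol higher, in electronic energy in the gas phase.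

B: And finally ωB97M-V/def2-TZVP?

A: On those geometries, lastly, there is a 31.1 kcal/mol barrier in electronic energy above the reactant at its lowest located minimum at ωB97M-V/def2-TZVP//B3LYP-D3(BJ)/def2-SVP in the gas phase. The step as a whole has a reaction energy that comes to -12.2 kcal/mol in electronic energy between the reactant and the product, each at its lowest located minimum at ωB97M-V/def2-TZVP//B3LYP-D3(BJ)/def2-SVP in the gas phase. With B3LYP-D3(BJ)/def2-SVP as the reference, ωB97M-V/def2-TZVP//B3LYP-D3(BJ)/def2-SVP gives a barrier, counted from the reactant at its lowest located minimum, that is 6.1 kcal/mol higher, in electronic energy in the gas phase.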